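Let us look at the bonds in the drawing on the board, `c1coc(/[CH:2]=[CH:7]/[CH:4]=[CH:1]\[CH:8]=[CH:11]/[CH:6]=[CH2:9])c1>>c1coc([C@@H:2]2[CH2:9]\[CH:6]=[CH:11]/[CH:8]=[CH:1]\[CH:4]=[CH:7]/2)c1`: C9-C2 forms, and nothing breaks outright. C9 is the bare methylene end of the chain, and C2 is the chain carbon that carries the furan ring. In the same step, C9-C6, C11-C8, C1-C4 and C7-C2 each drop to a single bond, and C6-C11, C8-C1 and C4-C7 each rise to a double bond. The product is drawn as a ring of eight carbons with the furan ring as its substituent.

A word on terms for what comes: by bond order is meant the Wiberg bond order in the IAO basis, by charge the IAO charge, at B3LYP-D3(BJ)/def2-SVP. Now we can put our questions. How long is C9-C2 at the saddle point, and how far has it come? What has the chain between the two ends done by then? Does electron density pass from one end to the other? How high is the climb, and where does the step end?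

As drawn, from left to right, this step is an 8 pi electrocyclic ring closure of an octatetraene. The barrier is counted from the lowest conformer of the tetraene; the reactant end of the computed path is a coiled form of the chain that lies above that conformer, so a height counted from that end is smaller and is not the barrier of the reaction.

Take the saddle point, a structure with a single imaginary frequency of 333i cm-1. The optimised geometry has C9-C2 at 2.23 Å at the transition state, and the closed ring has C9-C2 at 1.60 Å at the product end of the path. C9-C2 has made 35% of its change in bond order at the transition state, with a C9-C2 bond order of 0.35. The saddle point is early, and along the path the bonds change in one stage.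

Now the chain. At the C2 end the calculation shows a C7-C2 bond order of 1.36 at the transition state and a C4-C7 bond order of 1.44. In the middle stand a C1-C4 bond order of 1.41, a C8-C1 bond order of 1.41 and a C11-C8 bond order of 1.43. At the C9 end we find a C9-C6 bond order of 1.47 and a C6-C11 bond order of 1.40.

What about electrons passing between the two ends? The methylene carbon shows a charge of -0.26 e on C9 at the reactant end of the path and then a charge of -0.24 e on C9 at the transition state. The carbon with the furan ring shows a charge of -0.13 e on C2 at the reactant end of the path and then a charge of -0.12 e on C2 at the transition state.

What remains is the height of the climb. Unless something else is named, barriers are counted from the reactant at its lowest located minimum and given in electronic energy, in the gas phase, at ωB97M-V/def2-TZVP//B3LYP-D3(BJ)/def2-SVP. For this step the calculation gives a 16.9 kcal/mol barrier above the reactant at its lowest located minimum, in electronic energy at ωB97M-V/def2-TZVP//B3LYP-D3(BJ)/def2-SVP in the gas phase. And where does the step end? On the product side we have a -9.2 kcal/mol reaction energy between the reactant and the product, each at its lowest located minimum, in electronic energy at ωB97M-V/def2-TZVP//B3LYP-D3(BJ)/def2-SVP in the gas phase.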